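I have a carbene with a chlorine on it: which bonds change when it rearranges, and how far is its barrier corrected?

Start with the groups on and next to the reacting atoms, which can all be read off the reaction as drawn: `COC(OC)[CH2:4][C:9]Cl>>COC(OC)/[CH:4]=[CH:9]/Cl`. As drawn, from left to right, this step is a 1,2-shift of hydrogen in a singlet carbene.

Take the reactant one atom at a time. C9 is the carbene carbon. It has two neighbours, the chlorine and C4, and it carries no hydrogen. C4 is a methylene carbon: it bears two hydrogens, one of them named H4, and it is joined to C9 on one side and to an unlabelled carbon on the other. That unlabelled carbon carries two methoxy groups, attached through their oxygens, and one hydrogen of its own. Neither oxygen is bonded to a reacting atom, and the chlorine is the one group that sits directly on C9.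

Now read across the arrow. The reacting atoms are H4, C4 and C9, and no atom leaves or joins the molecule. H4-C4 breaks. H4-C9 forms. C4-C9 rises to a double bond. The two methoxy groups and the carbon that carries them have no bond among those that change. What is new in the product is the double bond between C4 and C9: C4 now bears one hydrogen and the methoxy-bearing carbon, and C9 bears the former H4 and the chlorine.

Counted from the reactant at its lowest located minimum; in this class one molecule passes through the saddle point; all at B3LYP-D3(BJ)/def2-SVP in the gas phase, the geometries and harmonic frequencies too. The energy that vibrations keep at absolute zero, the zero-point energy, differs between starting point and saddle point: that difference is added. The barrier goes from 12.5 kcal/mol in electronic energy to 10.4 kcal/mol with zero-point energy: by -2.1 kcal/mol. Four in five of 117 counted reactions of the class show a correction from -2.6 kcal/mol to -1.6 kcal/mol, median -2.0 kcal/mol. What to try on a further reaction of the class: take off 2.0 kcal/mol, allow a margin of 0.6 kcal/mol; at least four cases in five stayed inside that. Here: 10.5 kcal/mol with the median correction, 10.4 kcal/mol by the calculation: 0.1 kcal/mol apart, inside the margin.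

How often such an estimate holds was counted on some computed cases of the class; for further cases it may hold less often.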